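A methyl group and a cyano group sit on the reacting carbons of this step as drawn: `C[C:2](=[CH2:6])[C:4](C#N)=[N+:1]=[N-:3]>>C[C:2]1=[C:4](C#N)[N:1]=[N:3][CH2:6]1`. As drawn, from left to right, this step is a 1,5-electrocyclisation of a vinyldiazo compound to a 3H-pyrazole. On the left, C6 is a methylene end carrying two hydrogens, double-bonded to C2. C2 carries the methyl group and is joined by a single bond to C4. C4 carries the cyano group and the diazo unit, in which N1 bears a formal plus charge and the terminal nitrogen N3 a formal minus charge. The molecule on the right carries no formal charges. It is a five-membered ring of three carbons and two nitrogens. The new bond is C6-N3, which closes the ring, and as drawn no bond between two atoms is lost. C2-C4 rises to a double bond, and C6-C2 and C4-N1 each drop to a single bond. One set of geometries, optimised at B3LYP-D3(BJ)/def2-SVP, serves both levels; by reaction energy is meant the difference between the reactant and the product, each at its lowest located minimum; all energies are electronic energies in the gas phase. For this step the calculation gives a reaction energy of -8.0 kcal/mol at B3LYP-D3(BJ)/def2-SVP and of -14.3 kcal/mol at ωB97M-V/def2-TZVP: a shift of -6.3 kcal/mol. Among the 97 steps counted for this class, the shift has its median at -6.7 kcal/mol; -7.8 kcal/mol to -5.7 kcal/mol holds eight of ten; among those counted, this step lies inside that span. With a further step of this class in hand, take 6.7 kcal/mol off its reaction energy at B3LYP-D3(BJ)/def2-SVP to estimate the one at ωB97M-V/def2-TZVP, usually to within 1.1 kcal/mol, as far as that span reaches from the median; what the margin covers is the shift's spread among the counted steps, not the error of either level. Worked on this step, -8.0 kcal/mol less 6.7 kcal/mol makes -14.7 kcal/mol, where ωB97M-V/def2-TZVP gives -14.3 kcal/mol; the two values lie 0.4 kcal/mol apart, inside the margin.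

How often such an estimate holds was counted on some computed cases of the class; for further cases it may hold less often.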